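`CC(=O)[C@@H:6]1[O:2][CH:5]=[C:7]1C`

Both reactions open a four-membered ring of one oxygen and three carbons. Around the ring run O2, C5, C7 and C6, with a double bond between C5 and C7 and a methyl group on C7. The same four bonds change in both: O2-C6 breaks, O2-C5 rises to a double bond, C7-C6 rises to a double bond, and C5-C7 drops to a single bond. Each ring opens to a chain with an aldehyde end at C5.

The one change is the group on C6. The acetyl member, `CC(=O)[C@@H:6]1[O:2][CH:5]=[C:7]1C>>CC(=O)/[CH:6]=[C:7](\C)[CH:5]=[O:2]`, has it joined through a carbonyl carbon. The tert-butoxy member, `CC(C)(C)O[C@@H:6]1[C:7](C)=[CH:5][O:2]1>>CC(C)(C)O/[CH:6]=[C:7](\C)[CH:5]=[O:2]`, has it joined through an oxygen. The group sits directly on a reacting atom: C6 loses its bond to O2 and ends up in the new double bond. In the tert-butoxy reactant, C6 carries two oxygens, O2 and the ether oxygen. In the acetyl reactant, it carries O2 and the acetyl carbon. In the acetyl product, the new double bond links the aldehyde end to the acetyl carbonyl, while in the tert-butoxy product the ether oxygen stays on C6.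

Three questions are open. What does this exchange do to the barrier? How far has the breaking bond come at each transition state? Where does each step end?

The barrier comes first. Barriers are counted from the reactant at its lowest located minimum; unless something else is named they are given in electronic energy, in the gas phase, at ωB97M-V/def2-TZVP//B3LYP-D3(BJ)/def2-SVP. Between the two groups on C6, the calculation has it that from the tert-butoxy member to the acetyl member the barrier in electronic energy above the reactant at its lowest located minimum at ωB97M-V/def2-TZVP//B3LYP-D3(BJ)/def2-SVP in the gas phase goes up by 17.2 kcal/mol, from 14.2 kcal/mol to 31.4 kcal/mol.

The bond to look at next is the one at the changed atom: O2-C6, the one bond that breaks outright. By bond order is meant the Wiberg bond order in the IAO basis, at B3LYP-D3(BJ)/def2-SVP. How far has O2-C6 travelled at each saddle point? In the optimised structures, the share of its change in bond order that O2-C6 has made at the transition state of the tert-butoxy member, 52%, is larger than that at the transition state of the acetyl member, 44%. And where does each transition state lie between reactant and product? The transition state is central in both members.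

Both steps end in an open chain, with the ring gone. How do the two chains stand against their rings? Between each ring and its chain, the reaction energy in electronic energy between the separate, relaxed molecules of the two sides at ωB97M-V/def2-TZVP//B3LYP-D3(BJ)/def2-SVP in the gas phase for the acetyl member, -25.0 kcal/mol, is higher than that for the tert-butoxy member, -27.3 kcal/mol.

One question remains: how far does the gap between the two barriers hang on the method? The barrier in electronic energy above the reactant at its lowest located minimum at B3LYP-D3(BJ)/def2-SVP in the gas phase for the acetyl member, 27.0 kcal/mol, is higher than that for the tert-butoxy member, 11.3 kcal/mol.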